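`COC[C:6]1([N+:4](=[O:8])[O-:1])CCCCC[CH2:7]1>>COC[C:6]1=[CH:7]CCCCC1.[N:4](=[O:8])[OH:1]`

`O=C[C:6]1([N+:4](=[O:8])[O-:1])CCCCC[CH2:7]1>>O=C[C:6]1=[CH:7]CCCCC1.[N:4](=[O:8])[OH:1]`

The two reactions drawn here belong to one class: read from left to right, each is a five-centre loss of nitrous acid from a nitroalkane.

The single change: the methoxymethyl member carries a methoxymethyl group on C6, and the formyl member carries a formyl group there. The rest of the two drawings is identical. Each reactant is a saturated seven-membered carbon ring, and one ring carbon bears both a nitro group and the group that varies. That carbon is C6. The nitro nitrogen on it is N4, with its oxygens O1 and O8. The neighbouring ring carbon is C7, a methylene, and H7 is one of its two hydrogens.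

In both members the H7-O1 bond forms, and the H7-C7 and C6-N4 bonds break. C7-C6 rises to a double bond. The varied group stands directly on C6, an atom of the reacting set, and its own bond to C6 stays intact in both drawings. The methoxymethyl group joins C6 through a methylene carbon that holds a methoxy group; the formyl group joins C6 through its carbonyl carbon. Each member gives nitrous acid, made of N4, O1, O8 and H7, plus a cycloheptene that keeps its group on C6.

Both levels use one set of geometries, optimised at B3LYP-D3(BJ)/def2-SVP; a gap is called only where it is larger than 1.0 kcal/mol; both members' barriers are counted from the reactant at its lowest located minimum; the numbers compared are electronic energies in the gas phase.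

At B3LYP-D3(BJ)/def2-SVP the barrier is 44.4 kcal/mol for the methoxymethyl member and 38.7 kcal/mol for the formyl member: the two lie 5.7 kcal/mol apart, and the formyl member has the lower barrier.

The methoxymethyl member comes to a barrier of 42.5 kcal/mol at B3LYP-D3(BJ)/def2-TZVP, the formyl member to one of 36.5 kcal/mol: the two lie 6.0 kcal/mol apart, and the formyl member has the lower barrier.

Between B3LYP-D3(BJ)/def2-SVP and B3LYP-D3(BJ)/def2-TZVP the two barriers move by -1.9 kcal/mol (the methoxymethyl member) and -2.2 kcal/mol (the formyl member); the formyl member's barrier less the methoxymethyl member's makes a gap of -5.7 kcal/mol before the change and of -6.0 kcal/mol after, a move of 0.3 kcal/mol.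

Among 88 counted pairs that 93 reactions of the class form, a barrier's move has a median size of 1.6 kcal/mol, a gap's move one of 0.4 kcal/mol, and eight of ten gaps move by no more than 0.6 kcal/mol; of the 46 pairs with a called gap at B3LYP-D3(BJ)/def2-SVP the order is the same at B3LYP-D3(BJ)/def2-TZVP for 40, the other way round for none and too close to call for 6; this pair is among those counted.

Turning to a further pair of the class, the gap at B3LYP-D3(BJ)/def2-TZVP is estimated as the gap at B3LYP-D3(BJ)/def2-SVP, plus or minus 0.6 kcal/mol in eight cases of ten; the barriers themselves move at least twice as far: 1.6 kcal/mol in the median against 0.4 kcal/mol; these numbers are on the change of level alone, not on how true either level is.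

Worked on this pair: a move of 0.3 kcal/mol, within the allowance of 0.6 kcal/mol; and the order stands: the lower barrier is the formyl member's at B3LYP-D3(BJ)/def2-SVP and at B3LYP-D3(BJ)/def2-TZVP.

How often such an estimate holds was counted on some computed cases of the class; for further cases it may hold less often.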